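`CO[C:5]1=[C:9](C)[C@H:1]2CC[C@@H:3]1[C:8]2=[O:7]>>CO[C:5]1=[CH:3]CC[CH:1]=[C:9]1C.[C-:8]#[O+:7]`

`CC(=O)[C:5]1=[C:9](C)[C@@H:1]2CC[C@H:3]1[C:8]2=[O:7]>>CC(=O)[C:5]1=[CH:3]CC[CH:1]=[C:9]1C.[C-:8]#[O+:7]`

One class holds both reactions shown: taken from left to right as drawn, either one is a cheletropic loss of carbon monoxide from a cyclic ketone to a diene.

One group separates the two structures: the methoxy member carries a methoxy group on C5, bonded through its oxygen, and the acetyl member carries an acetyl group on C5, bonded through its carbonyl carbon. On the left-hand side of each reaction stands one molecule, a bridged bicyclic ketone. In it the carbonyl carbon C8 bears O7 and forms the one-atom bridge between C1 and C3, while C9 joins C1 to C5 and C5 is bonded to C3. A double bond links C5 and C9. On the right-hand side stand two molecules: carbon monoxide and a six-membered ring with two carbon-carbon double bonds. The same bonds change in both members. C1-C8 breaks and C3-C8 breaks. C1-C9 rises to a double bond, C5-C3 rises to a double bond, and C9-C5 drops to a single bond. C8-O7 is drawn double on the left-hand side and triple on the right-hand side. On each side the changed group sits directly on C5, an atom whose bonds change, as C5 is one end of both C9-C5 and C5-C3. On the left-hand side, C5 stands two bonds from C1 and two bonds from C8.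

Lower means further towards the negative; at 1.0 kcal/mol or less apart, two reaction energies are too close to call; the structures of reactants and products were optimised once, in the gas phase, and both media use them; neither the kind of energy nor the level changes: each number is an electronic reaction energy at B3LYP-D3(BJ)/def2-SVP; either member's reaction energy is a difference between the separate, relaxed molecules of the two sides: right-hand side less left-hand side.

In the gas phase the reaction energy of the methoxy member is 8.1 kcal/mol and that of the acetyl member 14.6 kcal/mol; the difference comes to 6.5 kcal/mol, and the lower value belongs to the methoxy member.

For the reaction energy in a conductor-like polarizable continuum model of toluene the calculation returns 9.4 kcal/mol for the methoxy member and 15.8 kcal/mol for the acetyl member; the methoxy member's reaction energy is the lower of the two, by 6.4 kcal/mol.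

The difference, the acetyl member's reaction energy less the methoxy member's, is what a formal exchange would cost or give: the acetyl member's reaction forwards together with the methoxy member's backwards.

The methoxy member's reaction energy shifts by +1.3 kcal/mol between the gas phase and the conductor-like model of toluene; the acetyl member's shifts by +1.2 kcal/mol; the difference was +6.5 kcal/mol and becomes +6.4 kcal/mol: a change of 0.1 kcal/mol.

The count for this class covers 320 pairs built from 264 reactions: signs aside, the median is 1.3 kcal/mol for a reaction energy's shift and 0.2 kcal/mol for a difference's change, and 0.4 kcal/mol bounds the change in eight pairs out of ten; 192 pairs can be ranked in the gas phase, and in the conductor-like model of toluene the ranking is unchanged in 178, reversed in none and lost, as too close, in 14; this pair is part of that count.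

For a pair of the class that was not counted, the difference in the gas phase is kept as the estimate in the conductor-like model of toluene, with 0.4 kcal/mol either way covering eight cases out of ten; the ranking is kept in 178 of 192 ranked pairs; one reaction energy alone shifts by 1.3 kcal/mol in the median, at least double the 0.2 kcal/mol of a difference; whether the continuum model is right in itself, these counts do not say.

Carried over unchanged, this pair's difference would be off by 0.1 kcal/mol, within the 0.4 kcal/mol allowed; and the methoxy member keeps the lower reaction energy from the gas phase to the conductor-like model of toluene.

How often such an estimate holds was counted on some computed cases of the class; for further cases it may hold less often.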